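Groups at the reacting atoms first, for my own reference: in `CC(=O)[C:4]#[N+:6][N-:3]C.COC[C:8]#[N:1]>>COC[c:8]1[n:3](C)[n:6][c:4](C(C)=O)[n:1]1`, C4 carries an acetyl group, N3 a methyl group and C8 a methoxymethyl group, while N1 carries no substituent. As drawn, from left to right, this step is a 1,3-dipolar cycloaddition of a nitrile imine to a nitrile. Left side, two molecules. The nitrile imine has a chain of three atoms, C4, N6 and N3, drawn with a triple bond C4-N6 and a single bond N6-N3; N6 has the formal plus charge and N3 the formal minus charge. The nitrile is methoxyacetonitrile: a methyl group, an oxygen, a methylene, then C8 with its triple bond N1-C8. Right side, one neutral molecule: a triazole, whose ring of five atoms holds three nitrogens and two carbons. Two bonds are new: C4-N1 joins the carbon end of the nitrile imine to the nitrile nitrogen, and N3-C8 joins its nitrogen end to the nitrile carbon. No pair of bonded atoms comes apart as drawn. C4-N6 and N1-C8, each triple on the left, are ring bonds on the right, each drawn double in a Kekulé form. The methyl group and the methoxymethyl group stand on neighbouring ring atoms, N3 and C8, and C4 with its acetyl group lies between N1 and N6. The two levels differ in how the energy is computed, not in the structures: the geometries are those of B3LYP-D3(BJ)/def2-SVP; the energies are electronic, in the gas phase; each reaction energy is taken between the separate, relaxed molecules of the two sides. For this step the calculation gives a reaction energy of -78.4 kcal/mol at B3LYP/def2-SVP and of -84.9 kcal/mol at B3LYP-D3(BJ)/def2-SVP; that is a shift of -6.5 kcal/mol. Within the class, over 63 counted steps, shifts run from -7.2 kcal/mol to -4.5 kcal/mol in eight cases of ten, with a median of -6.2 kcal/mol; among those counted, this step lies inside that span. With a further step of this class in hand, the reaction energy at B3LYP-D3(BJ)/def2-SVP is estimated as the one at B3LYP/def2-SVP less 6.2 kcal/mol; 1.7 kcal/mol is the margin, as far as that span reaches from the median; it is the shift's spread that the margin measures: how near either level comes to the true value is another matter. For this step the rule yields -78.4 kcal/mol less 6.2 kcal/mol, that is -84.6 kcal/mol, where B3LYP-D3(BJ)/def2-SVP gives -84.9 kcal/mol; the two values lie 0.3 kcal/mol apart, inside the margin.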